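Which bonds change in this step, `C#[C:7][C:6](=O)O.C=[C:2]=[C:8](C)C>>C#[C:7][C:8](C)(C)[C:2](=C)[C:6](=O)O`, and what does its barrier come to?

Two bonds have to be made, C8-C7 and C2-C6, and one has to be broken, C6-C7. Its class: steps of two public data sets, computed anew, in which bonds between the same elements form, break and change their order in the same pattern.

The acid, `C#[C:7][C:6](=O)O`, is propiolic acid: a chain of three carbons with a terminal alkyne at one end and a carboxylic acid group at the other. C7 is the inner alkyne carbon. It is triple-bonded to the terminal carbon, which carries one hydrogen, and single-bonded to C6. C6 is the carboxyl carbon, and it bears a doubly bonded oxygen and a hydroxyl group.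

The allene, `C=[C:2]=[C:8](C)C`, is three carbons in a row joined by two double bonds. C2 is the central carbon, double-bonded on one side to a methylene end and on the other to C8. C8 is the far end of the allene, and it carries two methyl groups and no hydrogen.

C6-C7 breaks, which parts the carboxyl carbon from the alkyne. C8-C7 forms, and the alkyne, with its triple bond intact, is now attached to C8. C2-C6 forms, and the acid group is now attached to C2. C8-C2 drops to a single bond, while the bond from C2 to its methylene end stays double. No hydrogen changes its place.

The two molecules become one, `C#[C:7][C:8](C)(C)[C:2](=C)[C:6](=O)O`, in which C8 has four carbon neighbours. At the saddle point, C2, C6, C7 and C8 form a ring of four atoms.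

Electronic energies in the gas phase, barriers from the separated molecules; both levels on geometries from B3LYP-D3(BJ)/def2-SVP. 62.2 kcal/mol at M06-2X/def2-TZVP, 60.2 kcal/mol at ωB97M-V/def2-TZVP: this step's barrier moves by -2.0 kcal/mol between the two. Its class, 189 steps computed alike, has a median of +0.1 kcal/mol for that change, with eight of ten from -1.0 kcal/mol to +1.5 kcal/mol: this step lies under the lower end of that span. Between M06-2X/def2-TZVP and ωB97M-V/def2-TZVP the class's median move is small, +0.1 kcal/mol: on a next step of this class computed alike it is the allowance that counts: 1.4 kcal/mol around the barrier at M06-2X/def2-TZVP with the median added, as in eight of ten or more of these steps. This step's own sum, 62.3 kcal/mol, misses its barrier at ωB97M-V/def2-TZVP by 2.1 kcal/mol: more than the allowance; with nothing added the two barriers lie 2.0 kcal/mol apart; this step is one of the 189 steps counted.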